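Which bonds have to be made and broken in `CC/[N:9]=[C:5](\C)[N:2](CC(=O)OC)[C:7](C)=O>>CC[N:9](/[C:5](C)=[N:2]/CC(=O)OC)[C:7](C)=O`? The step drawn here, read from left to right, is a 1,3-shift of an acyl group between the two nitrogens of an amidine. C7-N9 forms and C7-N2 breaks. Both of these bonds end at C7.

So what is the reactant? It is an open chain with the amidine at its centre. C5 carries a methyl group and stands between the two nitrogens, with a double bond to N9 and a single bond to N2. N9 bears an ethyl group. N2 has three single bonds: one to C5, one to C7, and one to a methylene carbon, and that methylene carbon is joined to a methyl ester group. Is there a ring anywhere in this molecule? There is none.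

What is C7, then? It is the carbon of an acetyl group: it carries a methyl group and a doubly bonded oxygen, and it keeps both of them through the step. The methylene carbon with its ester group stays on N2, and the ethyl group stays on N9.

Where does C7 have to go? It has to leave N2 and reach N9, and those two nitrogens are two bonds apart through C5. The bonds at C5 change as well: N2-C5 rises to a double bond and C5-N9 drops to a single bond.

And the product? It is again an open chain, with the new C7-N9 bond, so that N9 now bears the acetyl group, and with N2 now joined to C5 by the double bond.

Counted from the reactant at its lowest located minimum: electronic energies, gas phase, geometries from B3LYP-D3(BJ)/def2-SVP throughout. Between B3LYP/def2-SVP and B3LYP-D3(BJ)/def2-SVP this step's barrier moves by +1.1 kcal/mol: from 28.9 kcal/mol to 30.0 kcal/mol. That move has a median of +0.1 kcal/mol in its class (49 steps computed alike) and runs from -0.8 kcal/mol to +0.8 kcal/mol in eight of ten: this step lies over the upper end of that span. Between B3LYP/def2-SVP and B3LYP-D3(BJ)/def2-SVP the class's median move is small, +0.1 kcal/mol: on a next step of this class computed alike it is the allowance that counts: 0.9 kcal/mol around the barrier at B3LYP/def2-SVP with the median added, as in eight of ten or more of these steps. On this step itself 28.9 kcal/mol with the median added gives 29.0 kcal/mol, 1.0 kcal/mol from the 30.0 kcal/mol at B3LYP-D3(BJ)/def2-SVP: outside that allowance; taken as it is, the barrier at B3LYP/def2-SVP misses that at B3LYP-D3(BJ)/def2-SVP by 1.1 kcal/mol; this step is one of the 49 steps counted.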